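How high is the barrier of this step, `c1(c(Cl)cccc1Cl)Cn1c2c(c(N3CCC(CC3)N3CCCCC3)n[c:4](n2)[Cl:9])cc1.c1cn[n-:5]c1>>[Cl-:9].C(c1c(cccc1Cl)Cl)n1c2c(c(N3CCC(N4CCCCC4)CC3)n[c:4](n2)-[n:5]2cccn2)cc1`, and how long are the two changing bonds at the transition state?

A forecaster's first thought on seeing the structures was that the pyrazolide would use N5 to attack the chlorine-bearing ring carbon C4. The forecaster reasoned that negative charge entering the ring could spread onto the two ring nitrogens beside C4. It thought that this made the position reactive at all. The forecaster argued that the amino group on that ring and the fused pyrrole ring would work against the attack. It reasoned that both would push electron density into the ring and make an anionic adduct harder to hold. The pyrazolide itself was thought to be a soft, delocalised anion and a modest nucleophile. The forecaster assumed that the anion would begin bound to the substrate by weak contacts with its hydrogens, and that part of this binding would have to be given up. It inferred a figure for the barrier from these thoughts. The forecaster expected C4-N5 at the saddle to be clearly longer than in the product. It reasoned that a deactivated ring could hold only limited charge, and that chloride loss would have to begin as the nucleophile added. A clear stretch of Cl9-C4 should therefore appear at the saddle point.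

Now look at the drawn reaction. What happens here is an attack of an anion on an aromatic carbon that bears a halogen. In the reactants C4 carries Cl9 and N5 bears the negative charge; in the product C4 carries N5 and chloride stands alone. One bond forms, C4-N5, and one breaks, Cl9-C4.

Now to your numbers. Energies and coordinates stem from a neural network potential named OrbMol v2. Barriers count from the two partners' complex, as gas-phase free energy (1 atm, 298 K, Grimme's treatment of low modes), where nothing else is named.

You asked first about the height, and the calculation gives this step a barrier of 16.2 kcal/mol. The blind forecast of 19.0 kcal/mol for the barrier came out 2.8 kcal/mol too high. The step as a whole comes with a -30.5 kcal/mol reaction energy between the two end minima, where the products stay together as one complex. The barrier is that of a single initial conformer.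

The charges and the Wiberg bond orders are those of GFN2-xTB. Turn now to the forming bond. The optimised saddle point has C4-N5 at 1.87 Å in the transition structure. The forecast of 1.88 Å for C4-N5 turned out 0.01 Å too long. The product side shows C4-N5 measuring 1.41 Å at the product end of the path, and the saddle point shows C4-N5 with a bond order of 0.48 at the saddle point. The pyrazolide has given up charge at the saddle point, and the substrate has taken up charge at the transition state.

Now the bond to chlorine. The reactant side has a Cl9-C4 separation of 1.76 Å in the path's first minimum. At the transition state the same bond shows Cl9-C4 with a bond order of 0.86 at the transition state, alongside Cl9-C4 measuring 1.82 Å at the saddle. The forecast of 2.12 Å for Cl9-C4 was 0.30 Å too long. The potential mimics ωB97M-V/def2-TZVPD. The energy of the saddle point was lowered by three tenths of a kcal/mol, to match DFT on similar steps.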